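In `[H]\N=[CH:6]/[C:4](=[C:1](O)/C=N/[H])[NH2:5]>>[H]/N=[CH:6]\[C:1](O)(/C=N/[H])[C-:4]=[NH2+:5]`, the bond to be made is C1-C6 and the bond to be broken is C4-C6. Its class: steps of two public data sets, computed anew, in which bonds between the same elements form, break and change their order in the same pattern.

What is the reactant? The molecule `[H]\N=[CH:6]/[C:4]([NH2:5])=[C:1](O)/C=N/[H]` is an open chain built around the carbon-carbon double bond C1-C4. C4 carries the amino group, whose nitrogen is N5, and an iminomethyl group, whose carbon is C6. C1 carries a hydroxyl group and a second iminomethyl group. Each iminomethyl group ends in a nitrogen with one hydrogen. The molecule has no ring and no formal charge.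

Which atoms react? The reacting atoms are C1, C4, C6 and N5. The hydroxyl group and the iminomethyl group on C1 stay in place, and so does the nitrogen on C6. None of them carries a bond that changes.

What happens to the bonds? The iminomethyl group on C4 passes to the neighbouring carbon. C1-C6 forms and C4-C6 breaks. C1-C4 drops to a single bond. C4-N5 rises to a double bond. All four changes belong to the same step.

What shape do the reacting atoms take at the saddle point? There, C1, C4 and C6 form a ring of three atoms, and C4-N5 lies outside that ring.

What is new in the product? In `[H]/N=[CH:6]\[C:1](O)([C-:4]=[NH2+:5])/C=N/[H]`, C1 bears the hydroxyl group, both iminomethyl groups and C4, and it has no double bond. C4 has two neighbours, C1 and N5, and bears a formal negative charge. N5 bears two hydrogens and a formal positive charge.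

On geometries from B3LYP-D3(BJ)/def2-SVP throughout: electronic energies in the gas phase, with barriers from the minimum at the reactant end of the path. 68.2 kcal/mol at B3LYP/def2-SVP, 68.3 kcal/mol at B3LYP-D3(BJ)/def2-SVP: this step's barrier moves by +0.1 kcal/mol between the two. Over 116 steps of the class, computed alike, that change has a median of -0.1 kcal/mol; its middle eight tenths run from -0.6 kcal/mol to +0.3 kcal/mol: this step lies inside that span. A small median move, -0.1 kcal/mol: what counts on a next step of this class computed alike is the allowance, 0.5 kcal/mol around the barrier at B3LYP/def2-SVP with the median added: it held in eight of ten or more of these steps. On this step itself 68.2 kcal/mol with the median added gives 68.1 kcal/mol, 0.2 kcal/mol from the 68.3 kcal/mol at B3LYP-D3(BJ)/def2-SVP: within that allowance; without the median added the miss is 0.1 kcal/mol; this step is one of the 116 steps counted.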